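Start with what sits on the reacting atoms, as drawn in `[CH:6]#[N+:2][CH2-:9].Fc1ccccc1[C:7]#[CH:5]>>Fc1ccccc1[C:7]1=[CH:5][CH:6]=[N:2][CH2:9]1`. The step drawn here, read from left to right, is a 1,3-dipolar cycloaddition of a nitrile ylide to an alkyne. Left side, the ylide `[CH:6]#[N+:2][CH2-:9]`: C6 carries one hydrogen and a triple bond to N2, which bears the formal plus charge; N2 also holds C9, a methylene end with the formal minus charge. The alkyne `Fc1ccccc1[C:7]#[CH:5]` is a terminal one: C5 carries one hydrogen, and C7 carries the phenyl ring, which has a fluorine on the ring carbon next to the point of attachment. The product `Fc1ccccc1[C:7]1=[CH:5][CH:6]=[N:2][CH2:9]1` is a neutral five-membered ring made of C7, C5, C6, N2 and C9, with one nitrogen in it. Two bonds are new there: C6-C5 joins the hydrogen-bearing carbon of the ylide to the terminal alkyne carbon, and C9-C7 joins the methylene end to the aryl-bearing alkyne carbon. C5-C7, a triple bond in the alkyne, is drawn as a double bond in the ring. The carbon-nitrogen triple bond of the ylide is a double bond in the ring as drawn. No bond breaks as drawn, and both formal charges are gone on the product side.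

The comparison is of electronic energies in the gas phase; a reaction energy is the difference between the separate, relaxed molecules of the two sides; only the level of the energy changes: the geometries are those of B3LYP-D3(BJ)/def2-SVP. For this step the calculation gives a reaction energy of -94.7 kcal/mol at B3LYP-D3(BJ)/def2-SVP and of -88.9 kcal/mol at B3LYP-D3(BJ)/def2-TZVP; that is a shift of +5.8 kcal/mol. Over 296 counted steps of this class, the shift has a median of +5.6 kcal/mol, eight of ten from +5.1 kcal/mol to +6.4 kcal/mol; this step, one of those counted, lies inside that span. For a further step in this class, add 5.6 kcal/mol to its reaction energy at B3LYP-D3(BJ)/def2-SVP to estimate the one at B3LYP-D3(BJ)/def2-TZVP, with a margin of 0.8 kcal/mol, that span's farthest reach from its median; that margin is on the change of level alone. This step by the rule: -94.7 kcal/mol plus 5.6 kcal/mol comes to -89.1 kcal/mol; the value computed at B3LYP-D3(BJ)/def2-TZVP is -88.9 kcal/mol, a gap of 0.2 kcal/mol, inside the margin.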